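`CC(C)(C)[N:8]=[N+:5]=[N-:7].C1[CH:9]=[CH:1]1>>CC(C)(C)[N:8]1[N:5]=[N:7][C@@H:1]2C[C@H:9]12`

`COC[N:8]=[N+:5]=[N-:7].C1[CH:9]=[CH:1]1>>COC[N:8]1[N:5]=[N:7][C@@H:1]2C[C@H:9]12`

The two reactions shown share their class: either one, taken from left to right as drawn, is a 1,3-dipolar cycloaddition of an azide to an alkene.

The tert-butyl member and the methoxymethyl member have the same alkene on the left-hand side: cyclopropene, a three-membered ring whose atoms C9 and C1 carry the double bond and whose third atom is a methylene carbon. Beside it stands an organic azide, a chain of three nitrogen atoms in which N8 carries the substituent, N5 carries a formal positive charge and the terminal N7 a formal negative charge. The right-hand side of each reaction is one neutral molecule, a five-membered ring of N8, N5, N7, C1 and C9, fused along C9-C1 to the three-membered ring. The bonds N8-C9 and N7-C1 are new on the right-hand side. C9-C1 drops to a single bond, and N8-N5 drops to a single bond. No bond between two atoms is gone, and both formal charges have disappeared. The one group that is changed is the substituent on N8: tert-butyl in the tert-butyl member, methoxymethyl in the methoxymethyl member. In each member it sits directly on N8, an atom whose bonds change: on the left-hand side at the end of the azide chain, on the right-hand side on the ring atom bonded to C9 and N5.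

The same structures, those optimised in the gas phase, are used in both media; one definition serves both members: right-hand side less left-hand side, taken between the separate, relaxed molecules of the two sides; the level B3LYP-D3(BJ)/def2-SVP and electronic energy are common to the four reaction energies; two reaction energies within 1.0 kcal/mol of each other are too close to call; otherwise the more negative one is named as the lower.

In the gas phase, -52.2 kcal/mol is computed as the reaction energy of the tert-butyl member, -55.8 kcal/mol as that of the methoxymethyl member; the difference comes to 3.6 kcal/mol, and the lower value belongs to the methoxymethyl member.

The tert-butyl member has a reaction energy of -54.2 kcal/mol in a conductor-like polarizable continuum model of acetonitrile, the methoxymethyl member one of -57.4 kcal/mol, so that the methoxymethyl member lies 3.2 kcal/mol lower.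

Run the methoxymethyl member's reaction forwards and the tert-butyl member's backwards, on paper: the energy of that exchange is the methoxymethyl member's reaction energy less the tert-butyl member's.

The step from the gas phase to the conductor-like model of acetonitrile changes the reaction energy of the tert-butyl member by -2.0 kcal/mol and that of the methoxymethyl member by -1.6 kcal/mol; with its sign, the difference is -3.6 kcal/mol before and -3.2 kcal/mol after the change, 0.4 kcal/mol apart.

For 837 counted pairs from 758 reactions of the class, the median sizes are 1.0 kcal/mol for the shift of a reaction energy and 0.5 kcal/mol for the change of a difference; in eight pairs out of ten the change stays at 1.3 kcal/mol or less; for the 574 pairs that can be ranked in the gas phase, the ranking in the conductor-like model of acetonitrile is the same in 505, reversed in 8 and too close to call in 61; the pairs counted for the class include this pair.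

If a pair is a new one of this class, no correction is applied: the difference in the gas phase is taken over in the conductor-like model of acetonitrile, and eight times out of ten that misses by 1.3 kcal/mol or less; the ranking is kept in 505 of 574 ranked pairs; for a single reaction energy the median shift is 1.0 kcal/mol: at least twice a difference's 0.5 kcal/mol; the accuracy of the continuum model is not what these counts test.

Carried over unchanged, this pair's difference would be off by 0.4 kcal/mol, within the 1.3 kcal/mol allowed; the ranking is the same both times: the methoxymethyl member lies lower in the gas phase and in the conductor-like model of acetonitrile.

How often such an estimate holds was counted on some computed cases of the class; for further cases it may hold less often.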